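A: Let's read the drawings first. `C[C:6]1=[C:9](C)[C@@H:2](C)[C:8]1=O` and `C[C:6]1=[C:9](C)[C@@H:2](F)[C:8]1=O` share a four-membered ring with a carbonyl at C8, a methyl group on each of C6 and C9, and a saturated ring carbon, C2. C2 carries a methyl group in the first molecule and a fluoro group in the second.

B: Where does that group sit relative to the reacting atoms?

A: Directly on one of them. In both members C8-C2 breaks, C9-C2 rises to a double bond, C6-C9 drops to a single bond and C8-C6 rises to a double bond. C2 is an atom of the breaking bond, and the varied group stands on it.

B: What would one expect from the structures alone?

A: The forecaster pictured the group on C2 rotating outward as the ring opens. It reasoned that a group with lone pairs should donate into the emptying orbital of the breaking bond and into the forming conjugated system. It expected the lone pairs of the fluoro group to do just that. It thought that the pull of fluorine through the sigma framework would weaken C8-C2 in the reactant. The methyl group was thought to be a weaker donor of this kind. The forecaster concluded that the fluoro member would have the lower barrier, and it guessed a size for the gap between the two. What follows is electronic energy at ωB97M-V/def2-TZVP on geometries from B3LYP-D3(BJ)/def2-SVP in the gas phase wherever nothing else is named, with each barrier counted from the reactant at its lowest located minimum. On the order of the two members, the blind forecast that the fluoro member would have the lower barrier holds: the barrier in electronic energy above the reactant at its lowest located minimum at ωB97M-V/def2-TZVP//B3LYP-D3(BJ)/def2-SVP in the gas phase for the methyl member, 31.0 kcal/mol, is higher than that for the fluoro member, 29.0 kcal/mol. The blind forecast of 4.0 kcal/mol for the gap by which the fluoro member would lie below the other, both barriers taken in electronic energy above the reactant at its lowest located minimum at ωB97M-V/def2-TZVP//B3LYP-D3(BJ)/def2-SVP in the gas phase, came out 2.0 kcal/mol too large, which counts as a hit.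

B: Stated from one member to the other?

A: The barrier in electronic energy above the reactant at its lowest located minimum at ωB97M-V/def2-TZVP//B3LYP-D3(BJ)/def2-SVP in the gas phase of the methyl member lies 2.0 kcal/mol above that of the fluoro member.

B: Now the transition states. Take C8-C2 to begin with, the bond at the carbon that carries the group.

A: The bond orders are of Wiberg's kind, in the IAO basis, at B3LYP-D3(BJ)/def2-SVP. The two members are about the same in the C8-C2 distance and the share of its change in bond order that C8-C2 has made, all at the transition state.

B: And where along the path does each transition state stand?

A: The transition state is central in both members.

B: Where does the step end?

A: For the two products, the reaction energy in electronic energy between the separate, relaxed molecules of the two sides at ωB97M-V/def2-TZVP//B3LYP-D3(BJ)/def2-SVP in the gas phase for the fluoro member, 6.8 kcal/mol, is higher than that for the methyl member, 5.5 kcal/mol.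

B: And the barriers from the method that gave the geometries?

A: The barrier in electronic energy above the reactant at its lowest located minimum at B3LYP-D3(BJ)/def2-SVP in the gas phase for the fluoro member, 25.0 kcal/mol, is lower than that for the methyl member, 27.7 kcal/mol.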